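What sits at the reacting atoms of `CC(C)(C1CC1)[C:6]#[CH:2].C1CO[BH:9]O1>>CC(C)(C1CC1)/[CH:6]=[CH:2]/[B:9]1OCCO1`? The alkyne `[CH:2]#[C:6]C(C)(C)C1CC1` ends in C2, which bears one hydrogen. Its inner carbon, C6, is joined to a quaternary carbon that carries two methyl groups and a cyclopropyl ring. The borane `[BH:9]1OCCO1` holds B9 in a five-membered ring of boron, two oxygen atoms and two methylene carbons. B9 is bonded to both oxygen atoms and to H9, its one hydrogen. No atom in either molecule carries a formal charge.

As drawn, from left to right, this step is a hydroboration of an alkyne by a free monomeric borane, boron and hydrogen adding to one side over four centres.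

Which bonds change? B9-H9 breaks. C2-B9 forms at the terminal carbon, and C6-H9 forms at the inner carbon.

What is new in the product `CC(C)(/[CH:6]=[CH:2]/[B:9]1OCCO1)C1CC1`? C2-C6 is drawn there as a double bond. C2 bears boron and its one hydrogen, C6 bears the former H9 and the quaternary carbon, and boron has C2 where it had H9.

Geometries from B3LYP-D3(BJ)/def2-SVP; on them electronic energies in the gas phase, barriers from the separated molecules.

At B3LYP/def2-SVP this step's barrier is 36.2 kcal/mol, at B3LYP-D3(BJ)/def2-SVP 29.5 kcal/mol: a move by -6.7 kcal/mol. In its class the 126 steps computed alike have a median move of -6.3 kcal/mol; between -8.4 kcal/mol and -5.3 kcal/mol fall eight of ten moves: this step lies inside that span. On a next step computed alike the B3LYP/def2-SVP barrier and the class's median together estimate the barrier that B3LYP-D3(BJ)/def2-SVP would give, allowance 2.1 kcal/mol: the sum lay that near in eight of ten or more of the steps counted. With no median added, this step's two barriers, 36.2 kcal/mol and 29.5 kcal/mol, are 6.7 kcal/mol apart; the sum with the median is 29.9 kcal/mol, 0.4 kcal/mol the distance left: within the allowance. This step is itself among the 126 steps counted.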